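The bonds to be made in `CC[CH:6]=[N+:4]=[N-:1].CCS[CH:5]=[CH2:8]>>CCS[C@@H:5]1[C@@H:6](CC)[N:4]=[N:1][CH2:8]1` are C6-C5 and N1-C8, two in all. None has to be broken: C6-N4 drops to a single bond, and C5-C8 drops to a single bond. C5 carries the ethylthio group, C6 carries the ethyl group, and the ring drawn in the product has five atoms: C5, C6, N4, N1 and C8. As drawn, from left to right, this step is a 1,3-dipolar cycloaddition of a diazo compound to an alkene.

How high is the saddle point of this step? And when its height is quoted, which number is meant? To begin with a convention: what follows is electronic energy at ωB97M-V/def2-TZVP on geometries from B3LYP-D3(BJ)/def2-SVP in the gas phase, with each barrier counted from the separated molecules, wherever nothing else is named. On that footing the calculation arrives at a barrier of 13.0 kcal/mol above the separated molecules, in electronic energy at ωB97M-V/def2-TZVP//B3LYP-D3(BJ)/def2-SVP in the gas phase.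

Now the kind of energy changes while the structures stay the same. With zero-point energy included, the step has a barrier of 14.6 kcal/mol above the separated molecules, in electronic energy with zero-point energy at ωB97M-V/def2-TZVP//B3LYP-D3(BJ)/def2-SVP in the gas phase. Enthalpy is the next kind, and here the saddle point presents a barrier of 13.8 kcal/mol above the separated molecules, in enthalpy at ωB97M-V/def2-TZVP//B3LYP-D3(BJ)/def2-SVP in the gas phase. The barrier, counted from the separated molecules, moves by 0.8 kcal/mol when enthalpy takes the place of electronic energy at B3LYP-D3(BJ)/def2-SVP in the gas phase: the two values count as about the same. Free energy comes after that, and its harmonic treatment yields a barrier of 27.8 kcal/mol above the separated molecules, in free energy (harmonic, 1 atm) at ωB97M-V/def2-TZVP//B3LYP-D3(BJ)/def2-SVP in the gas phase. The barrier, counted from the separated molecules, rises by 14.8 kcal/mol when free energy (harmonic, 1 atm) takes the place of electronic energy at B3LYP-D3(BJ)/def2-SVP in the gas phase.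

The treatment of low modes after Grimme gives each vibration an entropy between that of a harmonic oscillator and that of a free rotor, closer to the rotor the softer the vibration, while zero-point energy and enthalpy stay harmonic. Under that treatment the step has a barrier of 28.1 kcal/mol above the separated molecules, in free energy (low modes after Grimme, 1 atm) at ωB97M-V/def2-TZVP//B3LYP-D3(BJ)/def2-SVP in the gas phase. With the standard state changed, the harmonic treatment gives a barrier of 25.9 kcal/mol above the separated molecules, in free energy (harmonic, 1 M) at ωB97M-V/def2-TZVP//B3LYP-D3(BJ)/def2-SVP in the gas phase. The low-mode treatment on that same standard state arrives at a barrier of 26.2 kcal/mol above the separated molecules, in free energy (low modes after Grimme, 1 M) at ωB97M-V/def2-TZVP//B3LYP-D3(BJ)/def2-SVP in the gas phase.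

How does the electronic barrier depend on the level of theory, with the geometries held as they are? On the geometries optimised at B3LYP-D3(BJ)/def2-SVP, the saddle point's and those of the minima on both sides, the barrier in electronic energy above the separated molecules in the gas phase comes to 9.8 kcal/mol at B3LYP-D3(BJ)/def2-SVP, 15.6 kcal/mol at B3LYP/6-31G(d), 8.8 kcal/mol at PBE0-D3(BJ)/def2-SVP, 13.2 kcal/mol at ωB97X-D/6-311+G(d,p) and 13.0 kcal/mol at ωB97M-V/def2-TZVP. Measured against the level of the geometries, from B3LYP-D3(BJ)/def2-SVP to B3LYP/6-31G(d)//B3LYP-D3(BJ)/def2-SVP the barrier, counted from the separated molecules, rises by 5.8 kcal/mol; both barriers are in electronic energy in the gas phase. In a second comparison, from B3LYP-D3(BJ)/def2-SVP to PBE0-D3(BJ)/def2-SVP//B3LYP-D3(BJ)/def2-SVP the barrier, counted from the separated molecules, moves by 1.0 kcal/mol: the two values count as about the same; both barriers are in electronic energy in the gas phase. In a third, from B3LYP-D3(BJ)/def2-SVP to ωB97X-D/6-311+G(d,p)//B3LYP-D3(BJ)/def2-SVP the barrier, counted from the separated molecules, rises by 3.4 kcal/mol; both barriers are in electronic energy in the gas phase.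

What does a continuum medium do to that barrier? In the first pair of continuum treatments, going from the gas phase to a conductor-like polarizable continuum model of acetonitrile at B3LYP-D3(BJ)/def2-SVP, in electronic energy, raises the barrier, counted from the separated molecules, by 1.2 kcal/mol, and going from the gas phase to the SMD (solvation model based on density) continuum model of acetonitrile at B3LYP-D3(BJ)/def2-SVP, in electronic energy, moves the barrier, counted from the separated molecules, by 0.6 kcal/mol: the two values count as about the same. In the second pair, going from the gas phase to a conductor-like polarizable continuum model of toluene at B3LYP-D3(BJ)/def2-SVP, in electronic energy, moves the barrier, counted from the separated molecules, by 0.6 kcal/mol: the two values count as about the same, and going from the gas phase to the SMD (solvation model based on density) continuum model of toluene at B3LYP-D3(BJ)/def2-SVP, in electronic energy, moves the barrier, counted from the separated molecules, by 0.2 kcal/mol: the two values count as about the same.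

Where does the step lead? The path ends with a -36.6 kcal/mol reaction energy between the minima at the two ends of the path, in electronic energy at ωB97M-V/def2-TZVP//B3LYP-D3(BJ)/def2-SVP in the gas phase. The step also shows a -29.2 kcal/mol reaction energy between the minima at the two ends of the path, in electronic energy at B3LYP-D3(BJ)/def2-SVP in the gas phase.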